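The groups on the reacting atoms can be read off the reaction as drawn: `C[c:8]1[n:11][n:1][cH:10][n:6][n:4]1.CCO[C:9](C)=[CH2:2]>>CCO[C@@:9]1(C)[C@@H:10]2[N:1]=[N:11][C@@:8](C)([N:4]=[N:6]2)[CH2:2]1`. As drawn, from left to right, this step is a Diels-Alder reaction of an azine with an alkene. Two molecules stand on the left. The azine `C[c:8]1[n:11][n:1][cH:10][n:6][n:4]1` is a tetrazine, a six-membered ring of four nitrogens and two carbons, with a methyl group on C8 and a hydrogen on C10; C8 is bonded to N4 and N11, and C10 to N1 and N6. The alkene `CCO[C:9](C)=[CH2:2]` carries an ethoxy group and a methyl group on C9, and its other carbon, C2, is a methylene end. One molecule stands on the right, `CCO[C@@:9]1(C)[C@@H:10]2[N:1]=[N:11][C@@:8](C)([N:4]=[N:6]2)[CH2:2]1`: a bicycle with C8 and C10 as bridgeheads, joined by three bridges of two atoms each, N11 and N1, N4 and N6, C2 and C9. It is drawn with a defined configuration at C8, C9 and C10. Two bonds form. C8-C2 joins the methyl-bearing ring carbon to the methylene end, and C10-C9 joins the hydrogen-bearing ring carbon to the carbon with the ethoxy group. No pair of bonded atoms comes apart: C2-C9 drops to a single bond, as do C8-N4, C8-N11, N6-C10 and N1-C10, while N4-N6 and N11-N1 rise to double bonds. The two levels differ in how the energy is computed, not in the structures: the geometries are those of B3LYP-D3(BJ)/def2-SVP; electronic energies in the gas phase are used throughout; by reaction energy is meant the difference between the separate, relaxed molecules of the two sides. For this step the calculation gives a reaction energy of -16.4 kcal/mol at M06-2X/def2-TZVP and of -19.4 kcal/mol at ωB97M-V/def2-TZVP: a shift of -3.0 kcal/mol. Within the class, over 586 counted steps, the median shift is -3.1 kcal/mol, with eight of ten between -3.7 kcal/mol and -2.6 kcal/mol; this step is among those counted and lies inside that span. On a further step of the class, the class's rule gives that step's reaction energy at ωB97M-V/def2-TZVP as the one at M06-2X/def2-TZVP less 3.1 kcal/mol, give or take 0.6 kcal/mol, that span's farthest reach from its median; that margin is on the change of level alone. For this step the rule yields -16.4 kcal/mol less 3.1 kcal/mol, that is -19.5 kcal/mol; the calculation at ωB97M-V/def2-TZVP has -19.4 kcal/mol; the two values lie 0.1 kcal/mol apart, inside the margin.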